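`C[S@:1](=[O:8])[C@@:9](C)(c1ccc(F)cc1)[CH3:4]`

H4-O8 forms in the reaction `C[S@:1](=[O:8])[C@@:9](C)(c1ccc(F)cc1)[CH3:4]>>C[S:1][OH:8].C[C:9](c1ccc(F)cc1)=[CH2:4]`. H4-C4 breaks in the same step, and C9-S1 breaks as well. The step drawn here, read from left to right, is a sulfoxide syn elimination. In the reactant `C[S@](=O)C(C)(C)c1ccc(F)cc1`, the sulfur S1 carries a methyl group, the oxygen O8 and the carbon C9, and it is drawn as a stereocentre. C9 bears a methyl group, a para-fluorophenyl ring and C4, a second methyl carbon, and H4 is one of the three hydrogens on C4. The C4-C9 bond rises to a double bond. The sulfur-oxygen bond is drawn double in the reactant and single in the product. One product, `C[S:1][OH:8]`, is methanesulfenic acid, a chain of methyl group, S1, O8 and H4. The other, `[CH2:4]=[C:9](C)c1ccc(F)cc1`, is an alkene: C9 bears the methyl group and the para-fluorophenyl ring, and C4 is a methylene end with the two remaining hydrogens. No atom in the drawing carries a formal charge. One level serves throughout, B3LYP-D3(BJ)/def2-SVP, and the energies are electronic; the structures are the gas-phase ones throughout, and a solvent model is laid on them in single-point calculations; the zero of every barrier is the reactant at its lowest located minimum. This step has a barrier of 21.4 kcal/mol in a conductor-like polarizable continuum model of acetonitrile and one of 20.7 kcal/mol in the SMD (solvation model based on density) continuum model of acetonitrile; the shift with the change of model is -0.7 kcal/mol. Across the 96 steps counted in this class, the shift of the barrier has -0.8 kcal/mol as its median and -1.0 kcal/mol to -0.4 kcal/mol as the span of eight in ten; this step belongs to those counted and lies within that span. Turning to a further step of this class, take 0.8 kcal/mol off the value in the conductor-like model of acetonitrile, and the result estimates that step's barrier in the SMD model of acetonitrile, in most cases within 0.4 kcal/mol, the farthest that the span runs from its median; no error of a continuum model is in that margin, only the spread of the shift. On the present step 21.4 kcal/mol less 0.8 kcal/mol comes out at 20.6 kcal/mol; in the SMD model of acetonitrile the calculation finds 20.7 kcal/mol, a distance of 0.1 kcal/mol, inside the margin; with nothing taken off the gap would be 0.7 kcal/mol.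

How often such an estimate holds was counted on some computed cases of the class; for further cases it may hold less often.

On the same geometries the more reliable ωB97M-V/def2-TZVP puts this step's gas-phase barrier 14.5 kcal/mol higher than B3LYP-D3(BJ)/def2-SVP does.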